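`CC(=O)N(C)C[CH2:6][C:8](=O)[CH:2]=[N+:9]=[N-:1]`

You have one bond to make, C6-C2, and two to break, C6-C8 and C2-N9, in this reaction: `CC(=O)N(C)C[CH2:6][C:8](=O)[CH:2]=[N+:9]=[N-:1]>>CC(=O)N(C)C[CH2:6][CH:2]=[C:8]=O.[N:9]#[N:1]`. As drawn, from left to right, this step is a Wolff rearrangement. What stands on the left? A single molecule, `CC(=O)N(C)C[CH2:6][C:8](=O)[CH:2]=[N+:9]=[N-:1]`, a diazo ketone: the carbonyl carbon C8 carries the diazo carbon C2, and the far end of its chain is a tertiary amide. And on the right? Two molecules, the ketene `CC(=O)N(C)C[CH2:6][CH:2]=[C:8]=O` and dinitrogen, `[N:9]#[N:1]`. Take C6, a methylene carbon: on the left it is bonded to C8, on the right to C2. C2 bears one hydrogen and, on the left, N9, where the drawing puts a positive formal charge; the negative one stands on N1. Where are those charges on the right? Gone: N9 and N1 form a neutral molecule of their own, and N9-N1 is drawn double on the left and triple on the right. What becomes of C8-C2? It rises to a double bond, and C8 is the middle carbon of the ketene, with double bonds to C2 and to its oxygen. Now count the carbons between the amide nitrogen and C8: you find two on the left and three on the right, with C2 among them.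

The level is B3LYP-D3(BJ)/def2-SVP in the gas phase, for geometries and harmonic frequencies too; the class is one in which one molecule becomes two; both reaction energies are differences between the separate, relaxed molecules of the two sides, product side less reactant side. This step has an electronic reaction energy of -20.4 kcal/mol; with zero-point energy it stands at -23.3 kcal/mol: a correction of -2.9 kcal/mol. Zero-point energy is what vibrations hold even at absolute zero; two molecules made from one have fewer vibrations together than the one had. Over all 8,144 computed steps in which one molecule becomes two, whatever their class, none larger than 24 non-hydrogen atoms, the middle one of the corrections is -3.8 kcal/mol; four in five stay between -5.0 kcal/mol and -2.4 kcal/mol; without a class to go by, the estimate is the electronic reaction energy less 3.8 kcal/mol, give or take 1.4 kcal/mol. For the 110 steps counted in this class alone the correction has a median of -2.9 kcal/mol and spans -3.0 kcal/mol to -2.7 kcal/mol in four cases of five; the step told here stands inside that range. To estimate the reaction energy with zero-point energy of a further step of this class, take 2.9 kcal/mol off its electronic reaction energy and allow 0.2 kcal/mol, as far as that range reaches from the median; what the margin covers is the correction's spread, not the error of a reaction energy. The coarser rule, worked on this step, gives -24.2 kcal/mol where the calculation has -23.3 kcal/mol: 0.9 kcal/mol apart, inside the coarser rule's margin of 1.4 kcal/mol. With the class's median, -20.4 kcal/mol less 2.9 kcal/mol, the estimate for this step, -23.3 kcal/mol, meets the computed value to the tenth; of the two the class's rule lands nearer. On the same geometries the more reliable ωB97M-V/def2-TZVP gives this step an electronic reaction energy of -31.1 kcal/mol.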